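`[CH:5]#[N+:1][NH-:9].CC(C)(C)[CH:2]=[C:6](C)C>>CC(C)(C)[C@H:2]1[NH:9][N:1]=[CH:5][C:6]1(C)C`

`[CH:5]#[N+:1][NH-:9].COC(OC)[CH:2]=[C:6](C)C>>COC(OC)[C@H:2]1[NH:9][N:1]=[CH:5][C:6]1(C)C`

The two reactions drawn here belong to one class: read from left to right, each is a 1,3-dipolar cycloaddition of a nitrile imine to an alkene.

One change separates the two structures: the group on C2, a tert-butyl group in the tert-butyl member and a dimethoxymethyl group in the dimethoxymethyl member. Note to self: that group sits directly on an atom that gains a bond. Everything else is shared. The nitrile imine is the same molecule in both, a three-atom chain: C5 carries one hydrogen and is triple-bonded to N1, N1 is drawn with a plus charge, and N9 carries one hydrogen and is drawn with a minus charge. The alkene has its double bond between C2 and C6; C2 holds one hydrogen plus the varied group, and C6 holds two methyl groups. Two bonds form: C5-C6 and N9-C2. C6-C2 drops to a single bond, and C5-N1 goes from triple to double. No bond breaks outright in the drawing. Each product is a neutral five-membered ring running C2, N9, N1, C5, C6, with the two nitrogens adjacent. N9 keeps its hydrogen, the ring's one double bond joins N1 and C5, and C2 is a stereocentre as drawn.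

The barriers are given in electronic energy, all of them at B3LYP-D3(BJ)/def2-SVP; no lower barrier is named where the two lie within 1.0 kcal/mol; both media use one set of geometries, optimised in the gas phase; for either member a barrier is the height above the separated molecules.

In the gas phase one finds a barrier of 6.8 kcal/mol for the tert-butyl member and of 6.3 kcal/mol for the dimethoxymethyl member; the gap, 0.5 kcal/mol, is too close to call.

In a conductor-like polarizable continuum model of acetonitrile the barrier is 10.0 kcal/mol for the tert-butyl member and 8.8 kcal/mol for the dimethoxymethyl member: the two lie 1.2 kcal/mol apart, and the dimethoxymethyl member has the lower barrier.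

The change from the gas phase to the conductor-like model of acetonitrile moves the tert-butyl member's barrier by +3.2 kcal/mol and the dimethoxymethyl member's by +2.5 kcal/mol: the gap (the dimethoxymethyl member's barrier less the tert-butyl member's) goes from -0.5 kcal/mol to -1.2 kcal/mol and so moves by 0.7 kcal/mol.

With 51 pairs of 66 reactions of this class counted, by size, the median move is 2.4 kcal/mol for a barrier and 0.5 kcal/mol for a gap, and eight gaps of ten move by 1.0 kcal/mol or less; the order that is called in the gas phase, in 34 pairs, stands in the conductor-like model of acetonitrile in 31, is turned round in none and is too close to call in 3; this pair is one of those counted.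

When a further pair of the class is taken up, the gap in the conductor-like model of acetonitrile is usually found within 1.0 kcal/mol of the gap in the gas phase; a single barrier is another matter: its median move, 2.4 kcal/mol, is at least twice the gap's, 0.5 kcal/mol; the 1.0 kcal/mol comes from the spread of the gaps' moves and says nothing of the error of the continuum model.

Worked on this pair: a move of 0.7 kcal/mol, within the allowance of 1.0 kcal/mol; too close to call in the gas phase, the pair's order is called in the conductor-like model of acetonitrile: the dimethoxymethyl member has the lower barrier.

How often such an estimate holds was counted on some computed cases of the class; for further cases it may hold less often.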